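The bonds to be made and broken in `Fc1cc[c:4]([N:2]=[N+:9]=[N-:1])[n:7]n1>>Fc1cc[c:4]2[n:2][n:9][n:1][n:7]2n1` come down to one new bond, N7-N1, with every existing connection between atoms kept. The step drawn here, read from left to right, is an azide-tetrazole ring closure. The reactant is a fluorinated pyridazine bearing an azide group: a six-membered ring of four carbon atoms and two adjacent nitrogen atoms, with the fluorine and the azide on the two ring carbons that lie opposite each other. The azide is a chain of three nitrogen atoms, attached to the ring through N2 at C4. Its central atom, N9, carries a formal positive charge, and its terminal atom, N1, a formal negative charge. N7 is the ring nitrogen next to C4, and it bears no substituent on the reactant side. With N7-N1 in place, N7 is bonded to three atoms and N1 to two, and the formal charges of N9 and N1 are gone. The product is a fused bicyclic isomer of the reactant: a five-membered ring of four nitrogen atoms and one carbon atom shares one edge with the six-membered ring. That shared edge is C4-N7, and N2, N9 and N1 are now ring members. In the drawing, N9-N1 is a double bond on the reactant side and C4-N2 a single bond; on the product side both are bonds of the new ring. Everything here is at B3LYP-D3(BJ)/def2-SVP in the gas phase, the geometries and harmonic frequencies too; throughout this class one molecule becomes another; the two reaction energies told here are taken between the reactant and the product, each at its lowest located minimum, as the product side's energy less the reactant side's. The electronic reaction energy of this step, -4.1 kcal/mol, becomes -2.7 kcal/mol with zero-point energy: the correction amounts to +1.4 kcal/mol. The correction is a change in zero-point energy, the energy that every vibration keeps even at absolute zero: no molecule is gained or lost here, so the correction reflects stiffer or softer vibrations, not more or fewer of them. Whatever the class, over 14,077 computed steps in which one molecule becomes another, the largest with 26 non-hydrogen atoms, 0.0 kcal/mol is the median correction, and from -0.9 kcal/mol to +1.8 kcal/mol lie four in five; for a step whose class is not counted, that gives: the electronic reaction energy as it stands, margin 1.8 kcal/mol. Counting this class alone, 401 steps give a median correction of +1.0 kcal/mol, four in five between +0.9 kcal/mol and +1.7 kcal/mol; this step's own correction lies inside that range. The finer rule puts the reaction energy with zero-point energy of a further step of the class at its electronic reaction energy plus 1.0 kcal/mol, margin 0.7 kcal/mol (how far that range reaches from its median); what the margin covers is the correction's spread, not the error of a reaction energy. This step by the coarser rule: -4.1 kcal/mol unchanged, against -2.7 kcal/mol from the calculation, a gap of 1.4 kcal/mol, inside that rule's margin of 1.8 kcal/mol. The class's rule yields -4.1 kcal/mol plus 1.0 kcal/mol, that is -3.1 kcal/mol, and leaves 0.4 kcal/mol to the computed -2.7 kcal/mol: inside the class's margin of 0.7 kcal/mol; on this step the class's rule is the closer of the two.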